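How high is the barrier for this ring to leave its starting shape? Turn to the drawing: `C(OC(=O)c1c(sc2c1CCC2)NC([N:1]1[CH2:5][CH2:7][N:2]([CH2:4][CH2:3]1)[CH2:6]C)=O)(C)C` What happens here is a piperazine ring moving out of its chair. Follow the ring through N1, C3, C4, N2, C7 and C5, and you have the moving part, the chain C7-C5-N1-C3-C4-N2. N1 carries a urea carbonyl, and the far nitrogen of that urea sits on a thiophene that also bears an isopropyl ester and a fused carbon ring. N2 carries an ethyl group, attached through C6. In the chair, C6 on N2 is axial. A neural network potential named OrbMol v2 produced both geometries and energies.

The forecaster, given only the drawing and the motion, began with the contrast between the ring nitrogens: N1 shared its lone pair with the urea carbonyl and sat nearly flat, which eased torsional strain around C3 and C5, while N2 stayed pyramidal. The forecaster took the urea plane to remain conjugated throughout and set aside the thiophene arm, with its internal hydrogen bond to the ester carbonyl, as a spectator far from the ring. The starting chair was then judged not to be the best chair, as the ethyl group suffered gauche contacts with the axial hydrogens at C3 and C5 across the ring. Part of that strain, the forecaster reasoned, would be released as the ring twisted and the ethyl group swung to a splayed, pseudo-equatorial position. Working from a plain carbocyclic chair, the forecaster trimmed both the barrier and the end point for the shorter carbon–nitrogen bonds, the flattened N1 and the destabilised start. A small reverse barrier was pictured to complete the profile.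

What did the calculation find? The two minima are a chair and a twist-boat. Gas-phase electronic energy is meant, measured from the starting form. On its way out of the chair, the ring crosses a 4.8 kcal/mol barrier. The path was followed from a single initial conformer. The forecast of 8.5 kcal/mol for the barrier proved 3.7 kcal/mol too high. Where does the ring end up? Counted from the start, the final form is 2.9 kcal/mol higher. On the end minus the start the forecaster gave 3.5 kcal/mol, which is 0.6 kcal/mol too high. The twist-boat holds the ring behind a return barrier of 1.9 kcal/mol. What does the ring itself do along the path? The total pucker of the ring reads 0.58 Å at the transition state, against 0.52 Å in the chair and 0.72 Å in the twist-boat. And N1? The angle sum at N1 moves from about 355° through 360° in the transition state to about 360°. The potential approximates ωB97M-V with def2-TZVPD. Whether this chair is the lower of the two was not computed. Other ways out of this chair, and the other chair, were not computed.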